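`CC(C)[C@@:4](C)([CH3:2])[O:6][CH:1]=[O:5]>>CC(C)[C:4](C)=[CH2:2].[O:6]=[CH:1][OH:5]`

`C[C@@:4](c1ccc(F)cc1)([CH3:2])[O:6][CH:1]=[O:5]>>C[C:4](c1ccc(F)cc1)=[CH2:2].[O:6]=[CH:1][OH:5]`

Each of the two reactions drawn here, read from left to right, is an ester pyrolysis (syn elimination of an acid from a carboxylic or carbonic ester).

The single change between the two structures is the group on C4: an isopropyl group in the isopropyl member, a 4-fluorophenyl group in the 4-fluorophenyl member. Each molecule is a formate ester of a tertiary alcohol. C4 carries O6, the methyl carbon C2, a second methyl group and the varied group; O6 links C4 to the formyl carbon C1, and C1 bears the carbonyl oxygen O5. In both reactions the H2-O5 bond forms, while the H2-C2 and C4-O6 bonds break. C2-C4 rises to a double bond, O6-C1 rises to a double bond, and C1-O5 drops to a single bond. At the transition state the reacting atoms form a ring of six atoms. The varied group stands directly on C4, an atom that loses its bond to O6, and lies outside that ring. Its fluorine, in the 4-fluorophenyl member, stands on the ring carbon opposite the one bonded to C4. The products are formic acid, in which O5 carries the former H2 and O6 is the carbonyl oxygen, and an alkene with C2 as its methylene end and C4 bearing the methyl and varied groups.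

Either member's barrier starts from the reactant at its lowest located minimum; one set of geometries, from B3LYP-D3(BJ)/def2-SVP, serves both levels; no lower barrier is named where the two lie within 1.0 kcal/mol; electronic energy and the gas phase hold for every barrier here. At B3LYP-D3(BJ)/def2-SVP, the isopropyl member has a barrier of 38.7 kcal/mol and the 4-fluorophenyl member one of 37.4 kcal/mol, a gap of 1.3 kcal/mol with the 4-fluorophenyl member as the lower. The barriers at B3LYP-D3(BJ)/def2-TZVP are 37.0 kcal/mol for the isopropyl member and 35.7 kcal/mol for the 4-fluorophenyl member; the gap is 1.3 kcal/mol, and the lower barrier is the 4-fluorophenyl member's. With the change of level the isopropyl member's barrier moves by -1.7 kcal/mol and the 4-fluorophenyl member's by -1.7 kcal/mol; the gap, the 4-fluorophenyl member's barrier less the isopropyl member's, stays at -1.3 kcal/mol: no move, to the tenth. Among 157 counted pairs that 169 reactions of the class form, a single barrier moves by a median of 1.2 kcal/mol, the gap of a pair by a median of 0.5 kcal/mol, signs left aside; eight of ten gaps keep within 1.2 kcal/mol; among the 105 pairs with a called gap at B3LYP-D3(BJ)/def2-SVP the order is the same at B3LYP-D3(BJ)/def2-TZVP for 94, the other way round for none and too close to call for 11; the count holds this pair too. If a further pair of this class is in question, carry the gap over from B3LYP-D3(BJ)/def2-SVP to B3LYP-D3(BJ)/def2-TZVP unchanged and allow 1.2 kcal/mol, which covers eight cases of ten; against a gap's 0.5 kcal/mol, a barrier's own median move is 1.2 kcal/mol: twice as much or more; none of these numbers says how accurate either level is. Here the gap moves by 0.0 kcal/mol and so lies within the 1.2 kcal/mol that eight of ten keep; and the order stands: the lower barrier is the 4-fluorophenyl member's at B3LYP-D3(BJ)/def2-SVP and at B3LYP-D3(BJ)/def2-TZVP.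

How often such an estimate holds was counted on some computed cases of the class; for further cases it may hold less often.

On the same geometries the more reliable ωB97M-V/def2-TZVP gives barriers of 43.0 kcal/mol for the isopropyl member and 43.8 kcal/mol for the 4-fluorophenyl member. By those values the two barriers are too close to rank.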